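The bonds to be made and broken can be read straight off the drawn reaction: `C/[N:5]=[N+:2](\C)[N-:7]C(=O)C(F)(F)F.C[C:3](C)=[CH2:8]>>C[N:5]1[N:2](C)[N:7](C(=O)C(F)(F)F)[C:3](C)(C)[CH2:8]1`. The step drawn here, read from left to right, is a 1,3-dipolar cycloaddition of an azimine to an alkene. Two bonds are made, N5-C8 and N7-C3, and no bond is broken outright. N5-N2 drops to a single bond, and C8-C3 drops to a single bond. N2-N7 is drawn as a single bond on both sides of the arrow.

The azimine is an open chain of three nitrogen atoms: N5, N2 and N7. N5 stands at one end of the chain, carries a methyl group and is joined to N2 by a double bond. N2 is the middle nitrogen, with the formal positive charge and a methyl group of its own. N7 stands at the other end and has the formal negative charge. Its substituent is an acyl group: a carbonyl carbon bonded to N7 that also carries a trifluoromethyl group.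

The alkene has its double bond between C3 and C8. C3 carries two methyl groups, and C8 is a methylene end with two hydrogens. The two ends of the alkene differ, and so do the two ends of the nitrogen chain. As drawn, N5 pairs with the methylene end C8, and N7 pairs with C3.

New in the product is a saturated ring of five atoms, closed by N5-C8 and N7-C3, with neither formal charge left. N5 and N2 each still bear a methyl group, N7 bears the acyl group, C3 its two methyl groups and C8 its two hydrogens.

Geometries from B3LYP-D3(BJ)/def2-SVP; on them electronic energies in the gas phase, barriers from the separated molecules. Between M06-2X/def2-TZVP and ωB97M-V/def2-TZVP this step's barrier moves by -0.9 kcal/mol: from 15.6 kcal/mol to 14.7 kcal/mol. That move has a median of -0.6 kcal/mol in its class (154 steps computed alike) and runs from -1.4 kcal/mol to +0.2 kcal/mol in eight of ten: this step lies inside that span. For a next step of this class computed alike: add the class's median to the barrier at M06-2X/def2-TZVP and allow for 0.8 kcal/mol: so near the sum came to the barrier at ωB97M-V/def2-TZVP in eight of ten or more of these steps. Tried on this step: 15.0 kcal/mol expected, 14.7 kcal/mol found at ωB97M-V/def2-TZVP: off by 0.3 kcal/mol, inside the allowance.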